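In `[H]/[N:9]=[CH:3]/C.O=[C:8](OO)[CH3:4]>>C[CH:3]([NH:9][C:8](=O)OO)[CH3:4]`, C3-C4 and N9-C8 have to be made, C4-C8 has to be broken and C3-N9 has to become a single bond: how high is the barrier of this step, where does it stand among steps of its kind, and what does that give for a next one? A carbon-carbon bond forms, a carbon-nitrogen bond forms, a carbon-carbon bond breaks and a carbon-nitrogen double bond becomes a single bond: this pattern the step shares with the other members of its class, steps that start from two molecules, all from a public data set, all recomputed alike. Of a structure only the changing bonds, and which of them have an atom in common, decide on membership; 10 non-hydrogen atoms is the largest member's size. One reactant, `[H]/[N:9]=[CH:3]/C`, is ethanimine: its double bond joins C3 to N9, N9 bears one hydrogen, and C3 bears one hydrogen and a methyl group. The other reactant, `O=[C:8](OO)[CH3:4]`, is peracetic acid: its carbonyl carbon is C8, which bears a carbonyl oxygen, a peroxy chain ending in a hydroxyl group, and the methyl carbon C4. The two ends of the double bond each take on one new partner, and these partners are the two ends of the single bond between C4 and C8. The methyl group of C4 passes from C8 to C3, and N9 takes its place on C8. At the saddle point C3, C4, C8 and N9 form a ring of four atoms. In the product, `C[CH:3]([NH:9][C:8](=O)OO)[CH3:4]`, C3 now bears two methyl groups, and N9 now bears the carbonyl carbon C8 of the peroxy group. Electronic energies in the gas phase, barriers from the separated molecules; both levels on geometries from B3LYP-D3(BJ)/def2-SVP. From B3LYP-D3(BJ)/def2-SVP to ωB97M-V/def2-TZVP this step's barrier goes from 74.9 kcal/mol to 79.7 kcal/mol: by +4.8 kcal/mol. Over 44 steps of the class, computed alike, that change has a median of +5.5 kcal/mol; its middle eight tenths run from +3.4 kcal/mol to +7.5 kcal/mol: this step lies inside that span. The barrier at ωB97M-V/def2-TZVP of a next step computed alike is estimated by its barrier at B3LYP-D3(BJ)/def2-SVP with the class's median added, give or take 2.1 kcal/mol: eight of ten or more of the counted steps lay inside. This step's own barriers, 74.9 kcal/mol at B3LYP-D3(BJ)/def2-SVP and 79.7 kcal/mol at ωB97M-V/def2-TZVP, differ by 4.8 kcal/mol; once the median is added the distance is 0.7 kcal/mol (the sum: 80.4 kcal/mol): within the allowance. The 44 steps counted include this step.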